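A: The forecaster could see the structures, the bonds that change, the level, the medium and what was asked, and it could see no number of the calculation.

B: What stands on the page, then?

A: The step as drawn is `COC(=O)CC(=O)[N:7]=[S@:8](C)[CH:4](C)[CH3:6]>>COC(=O)CC(=O)[NH:7][S:8]C.C[CH:4]=[CH2:6]`.

B: Read it for me.

A: N7 carries an acyl chain that ends in a methyl ester, and it is double-bonded to S8. S8 also bears a methyl group and an isopropyl group, attached through C4. C6 is one of the two methyl carbons of that isopropyl group, and H6 sits on it. Going to the right, H6-N7 forms, H6-C6 breaks and C4-S8 breaks, while C6-C4 rises to a double bond and N7-S8 drops to a single bond. The sulfur keeps its methyl group and stays bonded to the nitrogen.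

B: What class of step is that?

A: As drawn, from left to right, this step is a syn elimination of a sulfilimine over five centres, the nitrogen taking the beta hydrogen, giving an alkene and a sulfenamide.

B: What would the forecaster make of the barrier from the structures alone?

A: The forecaster reasoned that the acyl group would pull electron density from N7 and make the proton transfer harder. It reasoned that the cyclic arrangement would avoid charge separation. It thought that a sulfur group of this kind would leave readily. The forecaster judged the barrier from these points and guessed one figure.

B: And the lengths at the saddle point?

A: The forecaster expected C4-S8 to lengthen early, with the heavy sulfur as the leaving partner. It expected H6 to sit roughly midway between C6 and N7. It reasoned that the carbon-hydrogen bond would lengthen more readily than the nitrogen-hydrogen bond would form. It guessed a length for C4-S8 and one for H6-N7.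

B: And the overall look of the saddle point?

A: The forecaster reasoned that bond breaking and bond making would have advanced about equally, and it concluded that the transition state would be central.

B: Now the calculation. What frame do its energies stand in?

A: The setting, unless another is named: electronic energy, ωB97M-V/def2-TZVP//B3LYP-D3(BJ)/def2-SVP, the gas phase, with a barrier measured from the minimum at the reactant end of the path.

B: What does a continuum medium do to the climb?

A: At B3LYP-D3(BJ)/def2-SVP, in electronic energy, the SMD (solvation model based on density) continuum model of acetonitrile in place of the gas phase raises the barrier, counted from the reactant at its lowest located minimum, by 3.1 kcal/mol. Next, at B3LYP-D3(BJ)/def2-SVP, in electronic energy, the SMD (solvation model based on density) continuum model of toluene in place of the gas phase raises the barrier, counted from the reactant at its lowest located minimum, by 1.1 kcal/mol.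

B: And across the functionals?

A: On the geometries optimised at B3LYP-D3(BJ)/def2-SVP, the saddle point's and those of the minima on both sides, the barrier in electronic energy above the minimum at the reactant end of the path in the gas phase comes to 20.6 kcal/mol at B3LYP-D3(BJ)/def2-SVP, 29.1 kcal/mol at M06-2X/6-31G(d), 23.0 kcal/mol at PBE0-D3(BJ)/def2-SVP, 25.7 kcal/mol at ωB97X-D/def2-SVP and 32.6 kcal/mol at ωB97M-V/def2-TZVP. On the height of the climb, the blind forecast of 28.0 kcal/mol for the barrier in electronic energy above the minimum at the reactant end of the path at ωB97M-V/def2-TZVP//B3LYP-D3(BJ)/def2-SVP in the gas phase lies 4.6 kcal/mol under the calculated value.

B: How do the two ends of the path compare?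

A: The step comes out with a reaction energy of -2.7 kcal/mol at ωB97M-V/def2-TZVP//B3LYP-D3(BJ)/def2-SVP in the gas phase, in electronic energy, between the minima at the two ends of the path.

B: Now the geometry, starting at the sulfur.

A: The optimised structures have C4-S8 at 1.85 Å at the reactant end of the path and C4-S8 at 2.44 Å at the transition state. The forecast of 2.30 Å for C4-S8 is 0.14 Å shorter than the calculated value and counts as a hit.

B: And the nitrogen side?

A: There the path shows H6-N7 at 1.02 Å at the product end of the path and H6-N7 at 1.44 Å at the transition state. The forecast of 1.40 Å for H6-N7 is 0.04 Å shorter than the calculated value and counts as a hit.

B: What about the carbon that gives up the proton?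

A: Its bond shows H6-C6 at 1.10 Å at the reactant end of the path and H6-C6 at 1.27 Å at the transition state. The transition state also has an angle H6-C6-C4-S8 of -6° at the transition state.

B: How do the charges on sulfur and nitrogen compare along the way?

A: By bond order is meant the Wiberg bond order in the IAO basis, by charge the IAO charge, at B3LYP-D3(BJ)/def2-SVP. S8 shows a charge of 0.85 e on S8 at the reactant end of the path and a charge of 0.50 e on S8 at the transition state. N7 shows a charge of -0.69 e on N7 at the reactant end of the path and a charge of -0.54 e on N7 at the transition state.

B: How far has each bond come?

A: The transition state carries a bond order of 0.34 for H6-N7, a bond order of 0.55 for H6-C6 and a bond order of 0.42 for C4-S8. Alongside them stands a bond order of 1.33 for C6-C4. H6-N7 has made 39% of its change in bond order, and H6-C6 has made 42% of its change in bond order. C4-S8 has made 54% of its change in bond order. On average the three forming and breaking bonds stand at 45% of their change in bond order, with a synchronicity of 0.90 at the transition state.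

B: And the course of the change along the path?

A: Along the path the bonds change in one stage. Along the path H6-C6 and H6-N7 change together.

B: So what kind of saddle point is this?

A: The blind forecast that the transition state would be central holds: this is a central transition state.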